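Look at what the drawing shows around the reacting atoms: `FC(F)(F)[CH:5]=[CH2:6].O=[N+]([O-])c1cccc([C:3](=[O:10])[O:4][OH:2])c1>>FC(F)(F)[C@H:5]1[CH2:6][O:2]1.O=[N+]([O-])c1cccc([C:3]([OH:10])=[O:4])c1`. Partner A is `[CH2:6]=[CH:5]C(F)(F)F`, which bears C5 and C6, and partner B is `[O:10]=[C:3]([O:4][OH:2])c1cccc([N+](=O)[O-])c1`, which bears O2, C3, O4, H2 and O10. On partner A, a trifluoromethyl group stands on C5, and C6 is a methylene end of the double bond. On partner B, O2 carries H2 and is joined to O4; O4 is joined to the carbonyl carbon C3, which also bears O10 and a ring with a nitro group. The step drawn here, read from left to right, is an epoxidation of an alkene by a peracid (the Prilezhaev reaction).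

What must change? C6-O2 and C5-O2 form, so a ring closes on O2. O2-O4 breaks and O2-H2 breaks, while H2-O10 forms. C6-C5 drops to a single bond, C3-O10 drops to a single bond, and O4-C3 rises to a double bond.

That leaves you with two questions. How do the two new carbon-oxygen bonds compare, with the trifluoromethyl group on one carbon alone? And where does H2 stand while the oxygen-oxygen bond opens?

Start with the frontier orbitals. Which pairing lies closer? The gap from the HOMO of partner B to the LUMO of partner A at B3LYP-D3(BJ)/def2-SVP, 7.1 eV, is larger than the gap from the HOMO of partner A to the LUMO of partner B at B3LYP-D3(BJ)/def2-SVP, 5.4 eV.

Now go to the saddle point, which has a single imaginary frequency of 479i cm-1. The optimised structure shows C6-O2 at 2.06 Å and C5-O2 at 1.97 Å and H2-O10 at 1.54 Å and O2-H2 at 1.04 Å and O2-O4 at 1.85 Å at the transition state. By bond order is meant the Wiberg bond order in the IAO basis, by charge the IAO charge. So what about the two carbon-oxygen bonds? The bond order of C6-O2 at the transition state, 0.35, and that of C5-O2, 0.37, are about the same, and at the transition state, C5-O2 and C6-O2 are about equally far along. And H2? Along the path H2-O10 and O2-H2 change together, and at the transition state, O2-O4 is further along than H2-O10. For the oxygen-oxygen bond, along the path O2-O4 changes before O2-H2.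

Where does the whole structure lie between the two ends? On average the several forming and breaking bonds stand at 32% of their change in bond order at the transition state. This is an early transition state, and the path runs in one stage.

How high is the climb? Energies are given in electronic energy at B3LYP-D3(BJ)/def2-SVP in the gas phase, unless something else is named, and a barrier is counted from the separated molecules. The calculation gives a barrier in electronic energy above the separated molecules at B3LYP-D3(BJ)/def2-SVP in the gas phase that comes to 16.5 kcal/mol. Where does the step end? It closes with a -48.3 kcal/mol reaction energy in electronic energy between the separate, relaxed molecules of the two sides at B3LYP-D3(BJ)/def2-SVP in the gas phase.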